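Exam question: in `C/[N:8]=[CH:2]/[C:3](C1OCCO1)=[C:7](C)[CH3:5]>>C[NH:8]/[CH:2]=[C:3](/C1OCCO1)[C:7](C)=[CH2:5]`, which bonds change between which atoms, what barrier does the calculation give for this step, and what is to be allowed for on a next step of its class?

H5-N8 has to be made and H5-C5 has to be broken.

The step drawn here, read from left to right, is a [1,5] sigmatropic shift of hydrogen from a methyl group, cis to the imine carbon and facing the lone pair of nitrogen, to the nitrogen of a 1-azadiene, giving a dienamine.

In the reactant, N8 carries a methyl group and is double-bonded to C2. C2 bears one hydrogen and is singly bonded to C3, and C3 is double-bonded to C7. C3 also carries a five-membered ring of three carbons and two oxygens, attached through the ring carbon that lies between the two oxygens. C7 carries two methyl groups, and one of them is the C5 methyl group, whose three hydrogens include H5. As H5 passes to nitrogen, C5-C7 rises to a double bond, C7-C3 drops to a single bond, C3-C2 rises to a double bond and C2-N8 drops to a single bond. In the product, N8 bears the former H5 beside its methyl group, and C5 is a methylene end.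

On geometries from B3LYP-D3(BJ)/def2-SVP throughout: electronic energies in the gas phase, with barriers from the reactant at its lowest located minimum. +2.3 kcal/mol: by so much this step's barrier moves from B3LYP-D3(BJ)/def2-SVP, 22.8 kcal/mol, to B3LYP-D3(BJ)/def2-TZVP, 25.1 kcal/mol. The moves of 193 steps computed alike in its class have the median +1.8 kcal/mol; eight of ten moves range from +1.5 kcal/mol to +2.7 kcal/mol: this step lies inside that span. For a next step of this class computed alike, add the class's median to its barrier at B3LYP-D3(BJ)/def2-SVP and allow 0.9 kcal/mol either way for the barrier at B3LYP-D3(BJ)/def2-TZVP: in eight of ten cases or more a counted step stayed within the allowance. On this step itself the barrier at B3LYP-D3(BJ)/def2-SVP lies 2.3 kcal/mol from the one at B3LYP-D3(BJ)/def2-TZVP; the median added brings it to 24.6 kcal/mol, 0.5 kcal/mol away: within the allowance. This step is one of the 193 steps counted.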